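I start with what is drawn. `c1ccc([N+:8](=[CH2:1])[O-:9])cc1` carries a phenyl group on N8. O9 sits on N8 as well, and C1 is a methylene end with no substituent. `C/[CH:2]=[CH:3]\CC#N` is a cis alkene. C2 bears a methyl group and C3 bears a cyanomethyl group, so the two alkene carbons differ.

Two orientations are open. One joins the methylene end to the cyanomethyl-bearing carbon: `c1ccc([N+:8](=[CH2:1])[O-:9])cc1.C/[CH:2]=[CH:3]\CC#N>>C[C@@H:2]1[O:9][N:8](c2ccccc2)[CH2:1][C@@H:3]1CC#N`. Here C1-C3 forms and O9-C2 forms, and the methyl-bearing carbon ends up at oxygen. The other swaps the alkene ends: `c1ccc([N+:8](=[CH2:1])[O-:9])cc1.C/[CH:2]=[CH:3]\CC#N>>C[C@@H:2]1[CH2:1][N:8](c2ccccc2)[O:9][C@@H:3]1CC#N`. Here C1-C2 forms and O9-C3 forms, and the methyl-bearing carbon ends up at carbon. In both, two bonds form and the reacting atoms make a ring of five atoms. C1-N8 drops to a single bond on every path, and C2-C3 drops to a single bond too. Each orientation comes as endo and as exo, with methyl as the reference group. That gives me four paths: the endo methyl-bearing carbon at oxygen path, the exo methyl-bearing carbon at oxygen path, the endo methyl-bearing carbon at carbon path and the exo methyl-bearing carbon at carbon path.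

What would the structures alone suggest? The forecaster reasoned that the cyanomethyl group would be tolerated best on the carbon meeting O9. It reasoned that the small methyl group would sit best on the carbon meeting C1. The forecaster argued that the cyano group would pull electron density from C3 and make C3 the natural partner for O9, but this premise is probably mistaken, as the group's inductive pull should leave C2 the more electron-poor alkene carbon. The forecaster thought that the methyl-bearing carbon at carbon pair would lie below the other pair. The forecaster judged that the large phenyl group on N8 would put exo below endo in both orientations. The forecaster thought that the split between exo and endo would be slightly larger than the split between the orientations.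

The setting, unless another is named: electronic energy, ωB97M-V/def2-TZVP//B3LYP-D3(BJ)/def2-SVP, the gas phase, with a barrier measured from the separated molecules. On the four barriers: the blind forecast that the barriers would rise in the order the exo methyl-bearing carbon at carbon path, the exo methyl-bearing carbon at oxygen path, the endo methyl-bearing carbon at carbon path and the endo methyl-bearing carbon at oxygen path does not hold: in rising order of the barrier in electronic energy above the separated molecules at ωB97M-V/def2-TZVP//B3LYP-D3(BJ)/def2-SVP in the gas phase: the exo methyl-bearing carbon at oxygen path, 7.0 kcal/mol, and the exo methyl-bearing carbon at carbon path, 7.3 kcal/mol, and the endo methyl-bearing carbon at oxygen path, 7.7 kcal/mol, about the same; the endo methyl-bearing carbon at carbon path, 9.6 kcal/mol.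

I set the two exo paths side by side. The barrier in electronic energy above the separated molecules at ωB97M-V/def2-TZVP//B3LYP-D3(BJ)/def2-SVP in the gas phase of the exo methyl-bearing carbon at carbon path and that of the exo methyl-bearing carbon at oxygen path lie 0.3 kcal/mol apart, which counts as about the same. The exo methyl-bearing carbon at oxygen path and the exo methyl-bearing carbon at carbon path lie too close to name a winner. Now the endo path with its methyl-bearing carbon at oxygen. The barrier in electronic energy above the separated molecules at ωB97M-V/def2-TZVP//B3LYP-D3(BJ)/def2-SVP in the gas phase of the endo methyl-bearing carbon at oxygen path and that of the exo methyl-bearing carbon at oxygen path lie 0.7 kcal/mol apart, which counts as about the same. The remaining path is the endo methyl-bearing carbon at carbon path. The barrier in electronic energy above the separated molecules at ωB97M-V/def2-TZVP//B3LYP-D3(BJ)/def2-SVP in the gas phase of the endo methyl-bearing carbon at carbon path lies 2.6 kcal/mol above that of the exo methyl-bearing carbon at oxygen path. Over all four I note a range of 2.6 kcal/mol between the lowest and the highest value of the barrier in electronic energy above the separated molecules at ωB97M-V/def2-TZVP//B3LYP-D3(BJ)/def2-SVP in the gas phase in the series.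

I go to the transition states themselves. The charges are IAO charges and the bond orders are of Wiberg's kind, in the IAO basis, at B3LYP-D3(BJ)/def2-SVP. Where do they stand on the path? The transition state is early in all four paths. In the oxygen-bound methyl orientation the forming bonds are C1-C3 and O9-C2. For that pair, on average the two forming bonds stand at 36% of their change in bond order at the transition state of the endo methyl-bearing carbon at oxygen path, and on average the two forming bonds stand at 35% of their change in bond order at the transition state of the exo methyl-bearing carbon at oxygen path. In the other orientation the forming bonds are C1-C2 and O9-C3. For that pair, on average the two forming bonds stand at 35% of their change in bond order at the transition state of the endo methyl-bearing carbon at carbon path, and on average the two forming bonds stand at 35% of their change in bond order at the transition state of the exo methyl-bearing carbon at carbon path.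

How evenly do the two bonds advance? The methyl-bearing carbon at oxygen pair comes to a synchronicity of 0.91 at the transition state of the endo methyl-bearing carbon at oxygen path and a synchronicity of 0.92 at the transition state of the exo methyl-bearing carbon at oxygen path. The methyl-bearing carbon at carbon pair comes to a synchronicity of 0.88 at the transition state of the endo methyl-bearing carbon at carbon path and a synchronicity of 0.89 at the transition state of the exo methyl-bearing carbon at carbon path.

Now the charges on the alkene carbons, and I keep to the exo pair. On the exo methyl-bearing carbon at oxygen path C3 meets C1 and C2 meets O9. The two carbons carry -0.17 e on C3 at the transition state of the exo methyl-bearing carbon at oxygen path and -0.06 e on C2. On the exo methyl-bearing carbon at carbon path C2 meets C1 and C3 meets O9. The two carbons carry -0.15 e on C2 at the transition state of the exo methyl-bearing carbon at carbon path and -0.07 e on C3.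

Last, the closed rings. In rising order of the reaction energy in electronic energy between the separate, relaxed molecules of the two sides at ωB97M-V/def2-TZVP//B3LYP-D3(BJ)/def2-SVP in the gas phase: the endo methyl-bearing carbon at oxygen path, -40.8 kcal/mol, and the exo methyl-bearing carbon at carbon path, -40.7 kcal/mol, and the endo methyl-bearing carbon at carbon path, -40.2 kcal/mol, and the exo methyl-bearing carbon at oxygen path, -40.2 kcal/mol, about the same.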